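Start with the bonds to make and break in `C/[N+:5]([CH2-:7])=[CH:3]/C#N.C/[CH:2]=[CH:9]/[N+](=O)[O-]>>C[N:5]1[CH2:7][C@H:9]([N+](=O)[O-])[C@@H:2](C)[C@H:3]1C#N`. As drawn, from left to right, this step is a 1,3-dipolar cycloaddition of an azomethine ylide to an alkene. Two bonds form: C3-C2 and C7-C9. The ylide is `[CH2-:7]/[N+:5](C)=[CH:3]\C#N`: N5 carries a methyl group and a formal plus charge, C7 is a methylene end with a formal minus charge, and C3 is double-bonded to N5 and carries one hydrogen and the cyano group. Its partner, `C/[CH:2]=[CH:9]/[N+](=O)[O-]`, is a nitroalkene: C2 has a methyl group and one hydrogen, C9 has the nitro group and one hydrogen, and the methyl and nitro groups are drawn trans across the double bond. On the drawing, no pair of atoms loses its connection outright. C2-C9 drops to a single bond, and the ylide's carbon-nitrogen double bond is gone. The product, `C[C@H:2]1[C@@H:3](C#N)[N:5](C)[CH2:7][C@@H:9]1[N+](=O)[O-]`, is a pyrrolidine, a five-membered ring of N5, C7, C9, C2 and C3. N5 is a neutral ring nitrogen and C7 is a ring methylene with no formal charge. C3, C2 and C9 are stereocentres as drawn. The two levels differ in how the energy is computed, not in the structures: the geometries are those of B3LYP-D3(BJ)/def2-SVP; electronic energies in the gas phase are used throughout; reaction energies are differences between the separate, relaxed molecules of the two sides. From B3LYP-D3(BJ)/def2-SVP to ωB97M-V/def2-TZVP this step's reaction energy goes from -57.3 kcal/mol to -64.2 kcal/mol; that is a shift of -6.9 kcal/mol. For this class (449 counted steps), the median shift is -6.9 kcal/mol, with eight of ten between -8.5 kcal/mol and -5.0 kcal/mol; this step, one of those counted, lies inside that span. On a further step of the class, the class's rule gives that step's reaction energy at ωB97M-V/def2-TZVP as the one at B3LYP-D3(BJ)/def2-SVP less 6.9 kcal/mol, give or take 1.9 kcal/mol, that span's farthest reach from its median; such a margin covers the move from one level to the other and says nothing of the error left at the second. On this step -57.3 kcal/mol less 6.9 kcal/mol gives -64.2 kcal/mol, which is the value computed at ωB97M-V/def2-TZVP to the tenth.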